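The cyclopentyl member: `C1CCC([C:8]2=[CH:7][CH2:6]O[CH2:4]2)C1>>C1CCC([c:8]2[cH:7][cH:6]o[cH:4]2)C1.[H][H]`. The 2-furyl member: `c1coc([C:8]2=[CH:7][CH2:6]O[CH2:4]2)c1>>c1coc(-[c:8]2[cH:7][cH:6]o[cH:4]2)c1.[H][H]`. Taken from left to right as drawn, the one reaction is a loss of dihydrogen from a five-membered ring (a 1,4-elimination across the ring) and so is the other.

The one change from member to member is the group on C8: a saturated cyclopentyl ring in the cyclopentyl member, and in the 2-furyl member a 2-furyl ring, joined to C8 through the carbon next to its oxygen. The left-hand side of each reaction holds a single molecule, a five-membered ring of one oxygen and four carbons. In it, C4 and C6 are the two methylene carbons bonded to the ring oxygen, and C7 and C8 share the double bond. The right-hand side holds two molecules: dihydrogen and a furan ring carrying the member's group on C8. H4-C4 breaks, C6-H6 breaks, and H4-H6 forms. Within the ring, C4-C8 rises to a double bond, C7-C6 rises to a double bond, and C8-C7 drops to a single bond. On both sides the group sits on C8, an end of C4-C8 and of C8-C7, so it stands on an atom whose bonds change. C8 is also next to C4, the carbon of H4-C4, and two bonds from C6, through C7.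

Lower means further towards the negative; at 1.0 kcal/mol or less apart, two reaction energies are too close to call; the four numbers rest on the structures optimised at B3LYP-D3(BJ)/def2-SVP; gas phase and electronic energy are common to the four reaction energies; for both members the reaction energy is taken between the separate, relaxed molecules of the two sides, right-hand side less left-hand side. At B3LYP-D3(BJ)/def2-SVP, 13.5 kcal/mol is computed as the reaction energy of the cyclopentyl member, 14.4 kcal/mol as that of the 2-furyl member: too close to call, the difference being 0.9 kcal/mol. At B3LYP-D3(BJ)/def2-TZVP the reaction energy of the cyclopentyl member is 12.9 kcal/mol and that of the 2-furyl member 14.1 kcal/mol; the two differ by 1.2 kcal/mol, with the cyclopentyl member the lower. The difference, the 2-furyl member's reaction energy less the cyclopentyl member's, is itself a reaction energy: that of a formal exchange, the 2-furyl member's reaction run forwards and the cyclopentyl member's run backwards. Between B3LYP-D3(BJ)/def2-SVP and B3LYP-D3(BJ)/def2-TZVP the shifts in reaction energy are -0.6 kcal/mol for the cyclopentyl member, -0.3 kcal/mol for the 2-furyl member; that takes the difference from +0.9 kcal/mol to +1.2 kcal/mol: a change of 0.3 kcal/mol. In this class, where 213 pairs of 178 reactions are counted, 0.1 kcal/mol is the median size of a difference's change, 1.0 kcal/mol that of a reaction energy's shift; in eight pairs out of ten the change is 0.2 kcal/mol or less; of 88 pairs with a lower member at B3LYP-D3(BJ)/def2-SVP, that member is still the lower at B3LYP-D3(BJ)/def2-TZVP in 85, the other one in none, and the call is too close in 3; this pair was itself counted. On a further pair from this class, take the difference at B3LYP-D3(BJ)/def2-TZVP to be its value at B3LYP-D3(BJ)/def2-SVP: within 0.2 kcal/mol of that value eight times out of ten; of the 88 ranked pairs the ranking survives in 85; for a single reaction energy the median shift is 1.0 kcal/mol, two times the difference's 0.1 kcal/mol or more; the accuracy of either level is not what these counts test. Held against that rule, this pair's difference changes by 0.3 kcal/mol, outside the rule's 0.2 kcal/mol; at B3LYP-D3(BJ)/def2-SVP no lower member can be named, while at B3LYP-D3(BJ)/def2-TZVP the cyclopentyl member lies lower.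

How often such an estimate holds was counted on some computed cases of the class; for further cases it may hold less often.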